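Three methyl groups stand on the reacting atoms of `C/[N:1]=[N+:7](/C)[O-:3].C[C:4]#[CH:9]>>C[N:1]1[N:7](C)[O:3][CH:9]=[C:4]1C`: one on N1, one on N7 and one on C4. The other two reacting atoms carry none of them: O3 is the terminal oxygen of azoxymethane, bound to N7 alone, and C9 is the alkyne carbon that bears the hydrogen. On the left, N7 stands in the middle of the row N1, N7, O3, with a double bond to N1, a formal positive charge on N7 and a formal negative charge on O3. The two ends of that row are N1 and O3. Beside it stands propyne, whose triple bond C4-C9 also has two ends, one marked by the methyl group and one by the hydrogen. The labels say how the ends pair: N1 goes to the methyl-bearing carbon C4, and O3 goes to the hydrogen-bearing carbon C9. Two bonds form, N1-C4 and O3-C9, and both link the two molecules. On the right, the product is a five-membered ring that runs C4, N1, N7, O3, C9 and back to C4. N1 and N7 are joined by a single bond, O3 stays attached to N7, and C4 and C9 are joined by a double bond. The formal charges of the left side are gone from the drawn product. The three methyl groups now stand on three neighbouring ring atoms, C4, N1 and N7, and C9, which keeps its hydrogen, is bonded to O3. The transition state lies between these two drawings, and there the reacting atoms form a ring of five atoms. How high does that saddle point lie?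

Each number in a solvent rests on single points at the gas-phase geometries, in electronic energy at B3LYP-D3(BJ)/def2-SVP, and is set against the gas phase; the barrier is counted from the complex of the two partners; up to 0.5 kcal/mol counts as about the same. For this cycloaddition the calculation finds a barrier of 30.2 kcal/mol in the gas phase. In the conductor-like model acetonitrile raises the barrier by 1.8 kcal/mol and toluene raises it by 1.0 kcal/mol. In SMD acetonitrile raises the barrier by 1.7 kcal/mol and toluene raises it by 1.0 kcal/mol. The conductor-like model and SMD lie within 0.5 kcal/mol of each other in the barrier, for each solvent. Charges are IAO charges. The labelled atoms are the nitrogens N1 and N7 and the oxygen O3 of azoxymethane and the alkyne carbons C4 and C9 of propyne; at them N1-C4 and O3-C9 form, N1-N7 drops to a single bond and C4-C9 drops to a double bond. The labelled atoms bear 0.37 e less charge, whatever its sign, at the transition state than at the reactant end of the path. Of every 100 steps computed alike whose labelled atoms bear over 0.10 e less charge, signs aside, at the transition state, acetonitrile in the conductor-like model lowers the barrier in 31, leaves it about the same in 36 and raises it in 33: this step is one of the 33 with the higher barrier; in SMD acetonitrile raises this step's barrier.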